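Let us begin at the reactant end of the path, where the structures are still those of the two partners as drawn. Here is the step: `[CH:5]#[N+:3][CH2-:8].C[C:4](C(F)F)=[CH2:9]>>C[C@:4]1(C(F)F)[CH:5]=[N:3][CH2:8][CH2:9]1`. The step drawn here, read from left to right, is a 1,3-dipolar cycloaddition of a nitrile ylide to an alkene.

What do you have on the left? One partner is `[CH:5]#[N+:3][CH2-:8]`, a chain of three heavy atoms: C5 carries one hydrogen and is triple-bonded to N3, and N3 is joined to the methylene end C8. Read the formal charges off the drawing: plus on N3, minus on C8. The other partner is `[CH2:9]=[C:4](C)C(F)F`: C4 carries a methyl group and a difluoromethyl group, and its double bond runs to the methylene end C9.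

And on the right? The product `C[C@:4]1(C(F)F)[CH:5]=[N:3][CH2:8][CH2:9]1` holds a five-membered ring. Go round it by label and you meet C4, C5, N3, C8 and C9. C4 keeps both its groups, and C5 keeps its hydrogen and stands doubly bonded to N3.

What has to change? Two bonds form, C5-C4 and C8-C9, and C4-C9 drops to a single bond. C5 and C8 are the two ends of the chain, so each of them bonds to a carbon of the alkene.

Now for the path, with two conventions to settle at the outset. What follows is electronic energy at B3LYP-D3(BJ)/def2-SVP in the gas phase, with each barrier counted from the complex of the two partners, wherever nothing else is named. Bond orders are Wiberg bond orders in the IAO basis.

Keep your eye on the two pairs of atoms, C5 with C4 and C8 with C9, and read off where they stand near the start of the stretch. The point at 2% of the stretch of the path in which the bonds change has an electronic energy at B3LYP-D3(BJ)/def2-SVP in the gas phase of 4.8 kcal/mol above the complex of the two partners, with 2.79 Å for C5-C4 (bond order 0.05), 2.85 Å for C8-C9 (0.05).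

Where does the transition state lie? 35% of the stretch of the path in which the bonds change lies before the transition state. How high is it? The calculation finds a barrier that comes to 8.7 kcal/mol in electronic energy above the complex of the two partners at B3LYP-D3(BJ)/def2-SVP in the gas phase. Beside it stands a barrier that comes to 9.9 kcal/mol in electronic energy above the complex of the two partners at ωB97M-V/def2-TZVP//B3LYP-D3(BJ)/def2-SVP in the gas phase.

How far have the two forming bonds come at that point? At the transition state the two forming bonds stand, on average, at 23% of their change in bond order; under 40% counts as early and over 60% as late, so it is early; the per cent of the stretch measures something else, the place on the way. Which of C8-C9 and C5-C4 has come further there? At the transition state, C8-C9 and C5-C4 are about equally far along.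

Do these two bonds change together, or one after the other? Along the path C8-C9 and C5-C4 change together. The path has a single stage. Where along the stretch does each of them reach half of its change? C8-C9 reaches half of its change at 52% of the stretch of the path in which the bonds change, and C5-C4 reaches half of its change at 56% of that stretch.

Now look at C5-C4 and C8-C9 once more, this time near the close of the stretch. The point at 96% of the stretch of the path in which the bonds change has an electronic energy at B3LYP-D3(BJ)/def2-SVP in the gas phase of 49.1 kcal/mol below the complex of the two partners, with 1.72 Å for C5-C4 (bond order 0.88), 1.72 Å for C8-C9 (0.94). From the point at 96% of that stretch the energy has 16.3 kcal/mol yet to fall to the minimum at the product end of the path. The whole path carries a -65.4 kcal/mol reaction energy in electronic energy between the minima at the two ends of the path at B3LYP-D3(BJ)/def2-SVP in the gas phase. This step's reaction energy is better taken from ωB97M-V/def2-TZVP, which on the same geometries gives -72.8 kcal/mol.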